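One bond has to form and one has to break in `Clc1cccc([CH2:4][C:6]Cl)c1>>Clc1cccc(/[CH:4]=[CH:6]/Cl)c1`: H4-C6 forms and H4-C4 breaks. What stands at each end of that move? C6 is bonded to chlorine and to C4 alone. C4 carries H4, a second hydrogen and the benzene ring, which holds another chlorine in the meta position. On the right of the arrow, C6 holds chlorine and the former H4, C4 holds one hydrogen and the ring, and C4-C6 rises to a double bond.

The step drawn here, read from left to right, is a 1,2-shift of hydrogen in a singlet carbene.

Three questions are open. How high is the saddle point between these two structures? Is that height a single number, or does it move with the method applied to the same geometries and with the surroundings placed around them? And where does the path come out?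

The height needs a reference before it can be stated. The level is ωB97M-V/def2-TZVP//B3LYP-D3(BJ)/def2-SVP in the gas phase and the energies are given in electronic energy, unless something else is named; a barrier is counted from the reactant at its lowest located minimum. The passage of H4 from C4 to C6 has a barrier in electronic energy above the reactant at its lowest located minimum at ωB97M-V/def2-TZVP//B3LYP-D3(BJ)/def2-SVP in the gas phase that comes to 8.5 kcal/mol.

What happens when the same structures are taken to other levels? The barrier in electronic energy above the reactant at its lowest located minimum in the gas phase, always with the saddle point and the minima on both sides as optimised at B3LYP-D3(BJ)/def2-SVP, comes to 8.9 kcal/mol at B3LYP-D3(BJ)/def2-SVP, 7.0 kcal/mol at PBE0-D3(BJ)/def2-SVP, 7.1 kcal/mol at PBE0-D3(BJ)/def2-TZVP, 8.5 kcal/mol at ωB97X-D/6-311+G(d,p) and 8.5 kcal/mol at ωB97M-V/def2-TZVP.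

Each of these figures can be held against the level that produced the geometries. For the first comparison, in electronic energy in the gas phase, the change from B3LYP-D3(BJ)/def2-SVP to PBE0-D3(BJ)/def2-SVP//B3LYP-D3(BJ)/def2-SVP lowers the barrier, counted from the reactant at its lowest located minimum, by 1.9 kcal/mol. The next comparison keeps the same functional with a new basis set: in electronic energy in the gas phase, the change from B3LYP-D3(BJ)/def2-SVP to PBE0-D3(BJ)/def2-TZVP//B3LYP-D3(BJ)/def2-SVP lowers the barrier, counted from the reactant at its lowest located minimum, by 1.8 kcal/mol. For the last one, in electronic energy in the gas phase, the change from B3LYP-D3(BJ)/def2-SVP to ωB97X-D/6-311+G(d,p)//B3LYP-D3(BJ)/def2-SVP moves the barrier, counted from the reactant at its lowest located minimum, by 0.4 kcal/mol, which counts as about the same.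

What does a surrounding continuum do to the barrier? Four calculations address this, two for each of two solvents. For the first solvent, going from the gas phase to a conductor-like polarizable continuum model of acetonitrile at B3LYP-D3(BJ)/def2-SVP, in electronic energy, moves the barrier, counted from the reactant at its lowest located minimum, by 0.6 kcal/mol, which counts as about the same. With the second model of that solvent, going from the gas phase to the SMD (solvation model based on density) continuum model of acetonitrile at B3LYP-D3(BJ)/def2-SVP, in electronic energy, lowers the barrier, counted from the reactant at its lowest located minimum, by 1.5 kcal/mol. Turning to the other solvent, going from the gas phase to a conductor-like polarizable continuum model of toluene at B3LYP-D3(BJ)/def2-SVP, in electronic energy, moves the barrier, counted from the reactant at its lowest located minimum, by 0.2 kcal/mol, which counts as about the same. There, with the second model, going from the gas phase to the SMD (solvation model based on density) continuum model of toluene at B3LYP-D3(BJ)/def2-SVP, in electronic energy, lowers the barrier, counted from the reactant at its lowest located minimum, by 1.1 kcal/mol.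

Where does the step lead, once H4 sits on C6 and the saddle point lies behind it?

The path closes with a reaction energy in electronic energy between the minima at the two ends of the path at B3LYP-D3(BJ)/def2-SVP in the gas phase that comes to -64.8 kcal/mol.

The step carries a reaction energy in electronic energy between the minima at the two ends of the path at ωB97M-V/def2-TZVP//B3LYP-D3(BJ)/def2-SVP in the gas phase that comes to -59.9 kcal/mol.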